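In `O=[C:5]=[CH:9]F.FC(F)(F)c1cccc([CH:3]=[O:6])c1>>O=[C:5]1[C@H:9](F)[C@H:3](c2cccc(C(F)(F)F)c2)[O:6]1`, which bonds among the labelled atoms C9, C3, C5 and O6 have to be made, and which have to be broken? The step drawn here, read from left to right, is a [2+2] cycloaddition of a ketene with a carbonyl compound to a beta-lactone.

What are you looking at on the left? One molecule is fluoroketene, `O=[C:5]=[CH:9]F`. C5 is the central carbon of the ketene: it carries a double bond to its oxygen and a double bond to C9, and nothing else. C9 is the end carbon, and it bears one hydrogen and one fluorine. The other molecule is meta-(trifluoromethyl)benzaldehyde, `FC(F)(F)c1cccc([CH:3]=[O:6])c1`. C3 is the aldehyde carbon: it bears one hydrogen, is joined to a benzene ring and carries a double bond to O6. On that ring, the trifluoromethyl group stands meta to the aldehyde group.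

Now, what has to happen between these two molecules? C9-C3 forms, a new carbon-carbon bond from the end carbon of the ketene to the aldehyde carbon. C5-O6 forms, a new carbon-oxygen bond from the central carbon of the ketene to the aldehyde oxygen. Does any bond break outright? No: no atom leaves, and each pair of atoms bonded on the left stays bonded on the right. C9-C5 drops to a single bond, and C3-O6 drops to a single bond.

What is new in `O=[C:5]1[C@H:9](F)[C@H:3](c2cccc(C(F)(F)F)c2)[O:6]1`? It has a four-membered ring of C5, C9, C3 and O6. C5 keeps its doubly bonded oxygen and now bears O6 as well. C9 keeps its hydrogen and fluorine, and C3 keeps its hydrogen and its aryl group. C9 and C3 are now stereocentres, each with its configuration drawn.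

B3LYP-D3(BJ)/def2-SVP for energies, geometries and harmonic frequencies alike, ideal gases at 298.15 K and 1 atm each; in this class two molecules meet at the saddle point, and barriers count from the separated molecules. Added here are the changes in zero-point energy and thermal enthalpy and the entropy term, which is minus the temperature times the change in entropy. This reaction's barrier: 7.7 kcal/mol in electronic energy, 21.7 kcal/mol in free energy; the correction is +14.0 kcal/mol. Two molecules become one unit at the saddle point, so free motion turns into vibration: the entropy term alone comes to +13.2 kcal/mol. Four in five of 380 counted reactions of the class show a correction from +13.6 kcal/mol to +15.1 kcal/mol, median +14.2 kcal/mol; here it lies inside that range. For a further reaction of the class: its electronic barrier plus 14.2 kcal/mol, margin 0.9 kcal/mol: enough in at least four of five counted reactions. Here: 7.7 kcal/mol plus 14.2 kcal/mol makes 21.9 kcal/mol, against 21.7 kcal/mol computed: 0.2 kcal/mol apart, inside the margin.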